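`COc1cccc(/[N:6]=[C:3](\C)[O:9][C:1](C)=O)c1>>COc1cccc([N:6]([C:3](C)=[O:9])[C:1](C)=O)c1`

`COC/[N:6]=[C:3](\C)[O:9][C:1](C)=O>>COC[N:6]([C:3](C)=[O:9])[C:1](C)=O`

Each of the two reactions drawn here, read from left to right, is a Mumm rearrangement.

Start with what stays the same in both, the reacting core, which carries the same labels in the two drawings. Each reactant has a nitrogen, N6, double-bonded to C3. C3 also carries a methyl group and O9. O9 is single-bonded to C1, the carbonyl carbon of an acetyl group, and C1 keeps its methyl group and its carbonyl oxygen from one side of the arrow to the other.

The bond changes are also shared: N6-C1 forms and O9-C1 breaks. In the same step, C3-O9 rises to a double bond and C3-N6 drops to a single bond. Note for later: C3 ends up as a carbonyl carbon too, with O9 as its oxygen. Each product therefore has two acetyl groups on N6, one built around C1 and one around C3, and N6 has three single bonds to carbon.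

The one thing that differs is the third substituent on N6, so it sits directly on the atom that takes the new bond. In the 3-methoxyphenyl member, N6 is bonded to a carbon of a benzene ring, and the methoxy group stands on that ring meta to N6. In the methoxymethyl member, N6 is bonded to a methylene carbon that carries the methoxy oxygen.

Two barriers that lie 1.0 kcal/mol or less apart count as too close to call; either member's barrier starts from the reactant at its lowest located minimum; one set of geometries, from the gas phase, serves both media; the numbers compared are electronic energies at B3LYP-D3(BJ)/def2-SVP.

In the gas phase one finds a barrier of 17.7 kcal/mol for the 3-methoxyphenyl member and of 16.4 kcal/mol for the methoxymethyl member; the gap is 1.3 kcal/mol, and the lower barrier is the methoxymethyl member's.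

The barriers in a conductor-like polarizable continuum model of toluene are 17.3 kcal/mol for the 3-methoxyphenyl member and 16.3 kcal/mol for the methoxymethyl member: 1.0 kcal/mol apart, and so too close to call.

Going from the gas phase to the conductor-like model of toluene, the barrier of the 3-methoxyphenyl member moves by -0.4 kcal/mol, that of the methoxymethyl member by -0.1 kcal/mol; the gap, the methoxymethyl member's barrier less the 3-methoxyphenyl member's, goes from -1.3 kcal/mol to -1.0 kcal/mol: a move of 0.3 kcal/mol.

With 136 pairs of 109 reactions of this class counted, the sizes of the moves have these medians: 0.3 kcal/mol for a barrier, 0.3 kcal/mol for a gap; for eight of ten gaps the move is 0.5 kcal/mol or less; counted over the 70 pairs whose gap is called in the gas phase: the same order in the conductor-like model of toluene in 61, the other order in none, too close to call in 9; this pair is among those counted.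

When a further pair of the class is taken up, the gap in the gas phase stands for the gap in the conductor-like model of toluene, give or take 0.5 kcal/mol in eight cases of ten; against a gap's 0.3 kcal/mol, a barrier's own median move is 0.3 kcal/mol: no more; what is counted is how the change of medium carries through a pair, not the error of the continuum model.

For this pair the gap's move is 0.3 kcal/mol: within the 0.5 kcal/mol of eight in ten; the methoxymethyl member has the lower barrier in the gas phase; in the conductor-like model of toluene the two are too close to call.

How often such an estimate holds was counted on some computed cases of the class; for further cases it may hold less often.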